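`C[C:1](/[CH:4]=[N:2]/c1ccc(Cl)cc1)=[N+:3]=[N-:6]`

Which bonds have to be made and broken: N2-N6, C4-C1, N2-C4, N3-N6? You can read them off the reaction as drawn: `C[C:1](/[CH:4]=[N:2]/c1ccc(Cl)cc1)=[N+:3]=[N-:6]>>C[c:1]1[cH:4][n:2](-c2ccc(Cl)cc2)[n:6][n:3]1`. The step drawn here, read from left to right, is a ring closure of an alpha-diazoimine to a 1,2,3-triazole.

What is the starting molecule? Take the open chain of `C[C:1](/[CH:4]=[N:2]/c1ccc(Cl)cc1)=[N+:3]=[N-:6]`. C1 stands at its centre: it bears a methyl group, it is doubly bonded to N3, and it is singly bonded to C4. N3 carries the formal positive charge and is doubly bonded to N6, the terminal nitrogen, which carries the formal negative charge. C4 bears one hydrogen and is doubly bonded to N2. N2 bears a para-chlorophenyl group. Now count along the chain N6, N3, C1, C4, N2: you have five atoms, with a nitrogen at each end.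

What has to happen to those two ends? N2-N6 forms. It is the one new bond of the step, it closes the chain into a five-membered ring, and you arrive at `C[c:1]1[cH:4][n:2](-c2ccc(Cl)cc2)[n:6][n:3]1`. Which bonds does the drawing change beside it? Write the ring with alternating single and double bonds and you see three: C4-C1 rises to a double bond, and N2-C4 and C1-N3 each drop to a single bond. N3-N6 stands double in both drawings. What is new in the product? It has a ring of three nitrogens and two carbons, N2 now bears its para-chlorophenyl group as a ring atom bonded to N6, and the formal charges are gone.

Gas phase, electronic energies, barriers from the minimum at the reactant end of the path; the geometries come from B3LYP-D3(BJ)/def2-SVP. At B3LYP-D3(BJ)/def2-SVP this step's barrier is 6.7 kcal/mol, at ωB97M-V/def2-TZVP 9.0 kcal/mol: a move by +2.3 kcal/mol. The 31 steps of its class computed alike show +2.3 kcal/mol in the median for that change, eight of ten between +2.1 kcal/mol and +2.3 kcal/mol: this step lies at the upper edge of that span. Add the class's median to a barrier at B3LYP-D3(BJ)/def2-SVP: in eight of ten or more of these steps the sum lay within 0.2 kcal/mol of the barrier at ωB97M-V/def2-TZVP; on a next step of the class allow for as much. For this step too the sum came within the allowance: 9.0 kcal/mol, 0.0 kcal/mol from its barrier at ωB97M-V/def2-TZVP; taken as it is, the barrier at B3LYP-D3(BJ)/def2-SVP misses that at ωB97M-V/def2-TZVP by 2.3 kcal/mol; this step is one of the 31 steps counted.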